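`c1(O)cc(C)c(cc1C(C)C)-c1[nH]c(=O)[c:5]([C:1]#N)[c:7](-[c:4]2[cH:11]ccc[c:6]2[N+:8]([O-])=[O:2])[cH:3]1`

The part that moves is the bond C4-C7, which joins a benzene ring to a pyridone ring. `c1(O)cc(C)c(cc1C(C)C)-c1[nH]c(=O)[c:5]([C:1]#N)[c:7](-[c:4]2[cH:11]ccc[c:6]2[N+:8]([O-])=[O:2])[cH:3]1` What happens here is a rotation about the bond linking two aromatic rings, by way of the flat form. The pyridone ring holds a ring nitrogen bearing hydrogen, with a carbonyl carbon between that nitrogen and C5. C3 sits beside the ring carbon that holds a second benzene ring, and this outer ring carries methyl, hydroxyl and isopropyl groups. Next to the axis, C5 bears a cyano group, C3 bears a hydrogen, C6 bears a nitro group and C11 bears a hydrogen. Going through the plane brings C6 past C3 and C11 past C5. Energies and structures rest on the neural network potential OrbMol v2.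

The forecaster, working from the drawing alone, began with the form before the turn. It reasoned that the rings should sit well twisted, though short of perpendicular, as the slim cyano group and the hydrogen side left some room. It also judged that the nitro group would rotate partly out of its own ring plane to relieve crowding, with an oxygen such as O2 perhaps leaning toward the electron-poor pyridone edge. The passage in question looked the easier of the possible routes, as the nitro and cyano groups never met and each contact set a substituent against a hydrogen. The forecaster pictured the nitro group turning almost perpendicular to its ring, presenting a thin edge to H3 at the loss of its remaining conjugation, while the cyano group bent away from H11 and the C4-C7 bond stretched as the ring angles splayed. Flattening promised little return in conjugation, both rings being electron-poor. It then added the passing costs of the nitro and cyano groups, allowed some relief from bending, and settled on its barrier.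

The calculation then sets numbers beside that reasoning, beginning with the energies. The scale is gas-phase electronic energy, from the starting form. The computation gives a barrier of 14.0 kcal/mol, with 12.4 kcal/mol for the reverse step. One starting conformer stands behind the barrier. For the barrier the guess was 11.0 kcal/mol, 3.0 kcal/mol too low. The end lies 1.6 kcal/mol above the start.

Geometry follows, with the torsion about the axis as the first marker. Before the turn the twist about C4-C7 is about 55°, at the saddle point 1°, after the turn about 60°. For the twist at the start the guess stood at 62°, about 7° too wide. At the transition state the torsion C6-C4-C7-C5 comes to -179°. Two contacts frame the saddle point, and both involve atoms named in the forecast. Where C6 passes C3, N8···H3 closes to 2.09 Å in the transition state. On the edge where C11 faces C5, the closest contact at the saddle point is H11···C1 at 2.07 Å. At the saddle point the angle C4-C7-C5 comes to 124°; it is 121° before the turn and 121° after the turn. The group joined through C6-N8 turns as well. The potential imitates ωB97M-V in def2-TZVPD. Every figure above belongs to the passage described in the forecast. The passage with C6 facing C5 was not computed.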